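The bonds that change carry the labels of the reaction as drawn, `COC[C:8]1=[C:4](Cl)[C@@H:1]2CC[C@H:6]1[C:9]2=[O:5]>>COC[C:8]1=[CH:6]CC[CH:1]=[C:4]1Cl.[C-:9]#[O+:5]`: C1-C9 and C6-C9 break, while C1-C4, C8-C6, C9-O5 and C4-C8 change their order. The starting material is the bicyclic ketone `COCC1=C(Cl)[C@@H]2CC[C@H]1C2=O`, and the products are the diene `COCC1=CCCC=C1Cl` and carbon monoxide `[C-]#[O+]`. As drawn, from left to right, this step is a cheletropic loss of carbon monoxide from a cyclic ketone to a diene.

Read from the labels, the ketone has C9 as a one-atom bridge: this carbonyl carbon is bonded to O5 and to the two ring carbons C1 and C6. C1 and C6 are the bridgeheads, and each carries one hydrogen. Three links join them: C9 alone, a pair of methylene groups, and the carbons C4 and C8, which are joined by a double bond. The six-membered ring of the ketone runs through C1, C4, C8, C6 and the two methylene groups, and each of the two five-membered rings contains C1, C9 and C6.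

C1-C9 breaks, and C6-C9 breaks in the same step, which releases C9 and O5 as one small molecule. C1-C4 rises to a double bond. C8-C6 rises to a double bond. C4-C8 drops to a single bond. The six-membered ring stays, now with its two double bonds joined through C4-C8, and the two methylene groups still stand between C1 and C6. C9-O5, drawn as a double bond in the ketone, is drawn as a triple bond in carbon monoxide, with a formal negative charge on C9 and a formal positive charge on O5.

C4 bears a chlorine atom and C8 bears a methoxymethyl group, in the ketone and in the diene alike. The methoxymethyl group is attached through its methylene carbon, which puts its ether oxygen two bonds from C8. Each of these groups stands on a carbon next to a bridgehead: C4 is bonded to C1, and C8 is bonded to C6. The two breaking bonds therefore share C9 and differ in their surroundings: C1-C9 has the chlorine-bearing carbon beside C1, and C6-C9 has the carbon with the methoxymethyl group beside C6.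

Energies are electronic, at B3LYP-D3(BJ)/def2-SVP in the gas phase, counted from the minimum at the reactant end of the path; how far a bond has come means the share made of its change in Wiberg bond order between the path's two ends. The step has a barrier of 34.7 kcal/mol and a reaction energy of +8.5 kcal/mol. The saddle point in numbers: C1-C9 2.12 Å (bond order 0.39) and C6-C9 2.07 Å (bond order 0.41). There the two breaking bonds have come 56% of their way on the mean; in its class, 333 steps computed alike, the median is 58% and eight of ten lie between 56% and 60%: this step lies at the lower edge of that span, within a point of its end. Up to a reaction energy of +28.4 kcal/mol, their median, these steps make up the less uphill half, with saddle points at a median of 57%; the other half at 58%: within a point of each other: in this class the two halves do not part; this step is of the less uphill half. Three classes, computed alike and ordered by their median reaction energies, each with that median and, behind it, the median of how far the bonds have come at its saddle points: a 1,3-dipolar cycloaddition of a nitrile sulfide to an alkene, 410 steps: -33.6 kcal/mol, 27%; a hetero-Diels-Alder reaction of a heterodiene with an alkene, 165 steps: -29.0 kcal/mol, 35%; this step's class, 333 steps: +28.4 kcal/mol, 58%. A next step of this step's class has 2 points to allow for around the class's median: eight of ten or more of its steps keep within that. At the more reliable ωB97M-V/def2-TZVP the median reaction energy for the 1,3-dipolar cycloaddition of a nitrile sulfide to an alkene would be about -44 kcal/mol in place of -33.6 kcal/mol.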